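`CC(C)C[C:7](=O)[O:6]/[CH:1]=[CH:9]\[CH:5]=[N:4]\C>>CC(C)C[C:7](=O)[N:4](C)/[CH:5]=[CH:9]\[CH:1]=[O:6]`

`C[Si](C)(C)C[C:7](=O)[O:6]/[CH:1]=[CH:9]\[CH:5]=[N:4]\C>>C[Si](C)(C)C[C:7](=O)[N:4](C)/[CH:5]=[CH:9]\[CH:1]=[O:6]`

Each of the two reactions drawn here, read from left to right, is a 1,5-shift of an acyl group from oxygen to nitrogen.

The single change between the two structures: the group on C7 is an isobutyl group in the isobutyl member and a (trimethylsilyl)methyl group in the (trimethylsilyl)methyl member. Everything else in the drawings is identical, so these notes cover both at once. Each reactant is an enol ester and an imine in one open chain. C7 is the ester carbonyl carbon, tied through O6 to C1. From C1 the chain runs over a double bond to C9, then by a single bond to C5, and C5 carries the imine double bond to N4, which bears a methyl group. The reacting pair: N4-C7 forms, O6-C7 breaks. The chain between them reorganises as drawn: C5-C9 rises to a double bond, C1-O6 rises to a double bond, N4-C5 drops to a single bond, C9-C1 drops to a single bond. The varied group sits directly on C7, an atom that gains one bond and loses one. Its own bonds are drawn alike on both sides. Each product is a tertiary amide at N4 with an aldehyde at the other end of the chain, C1 being the aldehyde carbon and O6 its oxygen.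

The level B3LYP-D3(BJ)/def2-SVP and the gas phase hold for every barrier here; the geometries come from B3LYP-D3(BJ)/def2-SVP for both kinds of energy, the harmonic frequencies from the same level; two barriers that lie 1.0 kcal/mol or less apart count as too close to call; a barrier means, for both members, the height above the reactant at its lowest located minimum; the zero-point-corrected energy is the electronic energy plus the zero-point energy of the harmonic vibrations. In electronic energy the barrier is 12.1 kcal/mol for the isobutyl member and 13.7 kcal/mol for the (trimethylsilyl)methyl member; between the two lies a gap of 1.6 kcal/mol, the isobutyl member being the lower. The isobutyl member's barrier stands at 11.9 kcal/mol and the (trimethylsilyl)methyl member's at 13.4 kcal/mol in the zero-point-corrected energy; the gap is 1.5 kcal/mol, and the lower barrier is the isobutyl member's. The change from electronic energy to the zero-point-corrected energy moves the isobutyl member's barrier by -0.2 kcal/mol and the (trimethylsilyl)methyl member's by -0.3 kcal/mol; the gap between the two, counted as the (trimethylsilyl)methyl member's barrier less the isobutyl member's, changes from +1.6 kcal/mol to +1.5 kcal/mol, by 0.1 kcal/mol. Over 171 counted pairs, made of 150 reactions of this class, a barrier's move has a median size of 0.2 kcal/mol, a gap's move one of 0.1 kcal/mol, and eight of ten gaps move by no more than 0.3 kcal/mol; 104 of the pairs have a gap that is called in electronic energy: in the zero-point-corrected energy the order is kept in 100 of these, turned round in none and too close to call in 4; this pair is among those counted. Where a further pair of the class comes in, the gap in electronic energy stands for the gap in the zero-point-corrected energy, give or take 0.3 kcal/mol in eight cases of ten; the barriers themselves move at least twice as far: 0.2 kcal/mol in the median against 0.1 kcal/mol; these numbers are on the change of the kind of energy alone, not on how true the harmonic treatment is. This pair's gap moves by 0.1 kcal/mol, within the 0.3 kcal/mol that eight of ten keep; the order of the two holds, with the isobutyl member the lower in electronic energy as in the zero-point-corrected energy.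

How often such an estimate holds was counted on some computed cases of the class; for further cases it may hold less often.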